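Looking at `c1nc(Oc2ccccc2/[CH:1]=[CH:9]/C(=O)/C=C/c2ccc(Cl)c(c2)[N+](=O)[O-])c2c(n1)ccc(c2)Cl.o1[cH:7][cH:4][cH:3][cH:6]1>>c1ccc(Oc2ncnc3c2cc(Cl)cc3)c([C@H:1]2[C@H:9](C(/C=C/c3ccc(c([N+](=O)[O-])c3)Cl)=O)[C@H:7]3[CH:4]=[CH:3][C@@H:6]2O3)c1`, the forecaster thought the furan would be a poor partner. The reaction is a Diels-Alder reaction.

The structures can be read before anything is weighed. C6 and C7 flank the ring oxygen of the furan, and C9 and C1 are the alkene carbons of the substrate, with the ketone on C9 and the aryl ring on C1. C1-C6 and C9-C7 form, so the oxygen bridges C6 and C7 in the product. C3-C4 becomes double, while C9-C1, C6-C3 and C4-C7 drop to single bonds.

How high should the barrier be? The forecaster reasoned that the furan would have to sacrifice the stabilisation of its ring. It judged that the ketone would activate the alkene, and that the nitroaryl vinyl arm would make the carbonyl somewhat more electron-poor. The forecaster argued that the aryl ring on C1 would raise the barrier by giving up its conjugation. Dispersion between the two molecules should lower the barrier again.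

What should the new bonds look like at the transition state? The forecaster reasoned that the ketone would polarise the alkene and make C1 the electrophilic end. It expected C6 of the furan to attack there. C1-C6 should therefore be clearly the shorter bond, and C9-C7 should be the longer one because negative charge would be stabilised at C9 and the carbonyl. The forecaster thought the aryl group on C1 would temper this difference without reversing it.

The energies come next. OrbMol v2 (a neural network potential) produced the structures and energies. The potential was built to copy ωB97M-V/def2-TZVPD. Geometries and energies both include a correction from a small network trained on like steps at the potential's target DFT level. Barriers count from the separated molecules, as gas-phase electronic energy.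

What does the step release, and how high is its barrier? The two sides differ by an energy of reaction of -9.9 kcal/mol between the separated, relaxed molecules of the two sides. The step comes with a barrier of 18.2 kcal/mol. The blind forecast of 20.0 kcal/mol for the barrier came out 1.8 kcal/mol too high. One starting conformer lies behind the barrier.

How far have the bonds changed at the transition state? GFN2-xTB supplied charges and Wiberg bond orders. The new bonds carry C1-C6 with a bond order of 0.42 at the saddle and C9-C7 with a bond order of 0.32. The alkene of the substrate shows C9-C1 with a bond order of 1.37. Within the furan ring the calculation returns C6-C3 with a bond order of 1.27, C3-C4 with a bond order of 1.57 and C4-C7 with a bond order of 1.31.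

What remains is the lengths. The finished bonds measure C1-C6 at 1.57 Å at the path's end and C9-C7 at 1.58 Å at the path's end. The computed saddle point has C1-C6 at 2.01 Å at the saddle point, and the guess of 2.05 Å for C1-C6 came out 0.04 Å too long. The other new bond has a C9-C7 separation of 2.19 Å in the transition structure: the forecast of 2.45 Å for C9-C7 proved 0.26 Å too long. The carbonyl group on the alkene lies away from the diene (exo), and the other approach is not told here.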